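`[RhH2+:1]<-1<-2(<-[P:2](C)(CC[P:7]2(C)C)C)(<-[CH:4](c2[n:6]c3c(n2[C@@H]2O[C@H](CO)CC2)ncnc3N)=[CH2:3]1)<-[OH:8]C`

Two hydrides, H1 among them, and the vinyl group C4-C3 on a purine sit next to Rh1, and your question is how much energy H1 needs to reach C3. Here is the step: `[RhH2+:1]<-1<-2(<-[P:2](C)(CC[P:7]2(C)C)C)(<-[CH:4](c2[n:6]c3c(n2[C@@H]2O[C@H](CO)CC2)ncnc3N)=[CH2:3]1)<-[OH:8]C>>[RhH+:1]<-1(<-[OH:8]C)(<-[P:2](C)(C)CC[P:7]1(C)C)[C@@H:4]([CH3:3])c1n(c2c(c(ncn2)N)[n:6]1)[C@@H]1O[C@H](CO)CC1`

The ligands on Rh1 at the start include bis(dimethylphosphino)ethane and methanol. The purine carries a sugar ring on one ring nitrogen, N6 is the other nitrogen of that same ring, and H8 is the hydrogen on the methanol oxygen. The complex is a singly charged cation, treated without a counterion. As drawn, the step is an insertion of an alkene into one rhodium-hydrogen bond of a cationic dihydride. The alkene starts lined up with the bond from Rh1 to H1, so no turn is in the barrier. The hydride without a label stays on Rh1 throughout, and C4 ends as the carbon on Rh1 that bears the purine. Behind the structures and energies stands OrbMol v2 (a neural network potential). One arrangement of the ligands was computed.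

The forecaster saw the kind of step, the drawing and a short note on the start, and no number. It judged that the cationic rhodium centre made its hydrides fairly electrophilic and had already polarised the alkene, with H1 passing to the terminal carbon C3 through a compact saddle point while C4 stayed on the metal. It reasoned that the strong donor diphosphine, and above all the remaining hydride, weakened the metal-hydrogen bonds, while the methyl groups on phosphorus added little crowding, and it looked for a very easy shift. It weighed the crowding of placing the metal on the carbon bearing the purine against the help of the electron-poor ring, of N6 nearby, and of a new agostic contact from the fresh methyl group, with methanol staying on to support the cation. Trading a metal-hydrogen bond and an alkene pi bond for a carbon-hydrogen bond and a full metal-alkyl bond looked favourable, but the unsaturated centre left behind kept the gain moderate. It placed the saddle point early to middling, with Rh1-H1 stretched only a little.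

Now follow the atoms through the calculation. C3-H1 forms, and Rh1-H1 and Rh1-C3 pass into an agostic contact. Rh1-H1 goes from 1.58 Å through 1.62 Å in the transition structure to 1.90 Å, and on Rh1-H1 at the transition state the forecaster offered 1.66 Å, which is 0.04 Å too long. Rh1-C3 passes from 2.24 Å through 2.24 Å at the transition state to 2.35 Å. C3-H1 is 1.17 Å in the second minimum, and the saddle-point length of C3-H1 is left out, as the method fixes it less well. At the end H1 and C3 are held by Rh1 in an agostic contact that is not drawn. C4-C3 moves from 1.38 Å in the first minimum to 1.42 Å at the saddle and to 1.50 Å in the second minimum, and at the transition state Rh1-C4 is 2.18 Å, in the second minimum 2.09 Å. Rh1-P2 comes to 2.29 Å in the transition state, against 2.26 Å in the first minimum and 2.34 Å in the second minimum, and Rh1-P7 passes from 2.37 Å in the first minimum to 2.33 Å in the transition state and to 2.23 Å in the second minimum. The distance H8···N6 stays at 1.7 Å throughout.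

OrbMol v2 aims to copy ωB97M-V/def2-TZVPD, and a small network taught at this level on like steps corrected its electronic energies. The electronic energies hold no zero-point energy, and a hydrogen moves in this step. The measure is gas-phase electronic energy, from the starting form. The answer to your question is a barrier of 3.3 kcal/mol. The barrier belongs to a single initial conformer. The forecast of 5.0 kcal/mol for the barrier proved 1.7 kcal/mol too high. The step also carries a return barrier of 6.9 kcal/mol. The second minimum sits 3.6 kcal/mol below the first, and for end minus start the forecast stood at -8.0 kcal/mol, 4.4 kcal/mol too low.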